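Let us begin where the forecaster began, at the whiteboard with nothing but drawings. It could see the two structures and which bonds change; it could see no number from the calculation. We draw the same thing for ourselves: `CC[C:8](=O)[O:2]/[C:9](C)=[N:7]/C1CC1>>CC[C:8](=O)[N:7](C1CC1)[C:9](C)=[O:2]`. The step drawn here, read from left to right, is a Mumm rearrangement.

What can we read off the drawing? C8, the carbonyl carbon of the propanoyl group, is bonded to O2 in the reactant. O2 is bonded to C9, which also bears a methyl group and a double bond to N7, and N7 carries the cyclopropyl ring. In the product, N7 is bonded to C8, C9 and the cyclopropyl ring, and C9 is a carbonyl carbon. So N7-C8 forms and O2-C8 breaks, while C9-O2 rises to a double bond and C9-N7 drops to a single bond.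

The forecaster reasoned that the lone pair on N7 would attack C8 while O2 left. It judged that lone pair moderately nucleophilic and C8 an ordinary ester-like carbonyl carbon. The forecaster thought the geometry would be the main cost. It expected the cyclic arrangement of N7, C9, O2 and C8 to force a poor angle of approach at C8, and it inferred the height of the barrier from that cost. The forecaster argued that two amide-type carbonyls sharing one nitrogen should lie downhill of the reactant. That driving force should pull the transition state toward the reactant side. The forecaster weighed this pull against a synchronous shift and concluded that the transition state would be central. It reasoned that so tight an arrangement should keep both partial bonds fairly short. The forecaster expected N7-C8 to be still long and O2-C8 to be stretched past a normal single bond.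

Now we turn to the calculation. We fix the convention for the energies: unless the sentence names something else, read every energy as electronic energy at ωB97M-V/def2-TZVP on geometries from B3LYP-D3(BJ)/def2-SVP in the gas phase and every barrier as measured from the reactant at its lowest located minimum. The two ends of the path come with a reaction energy of -13.0 kcal/mol between the reactant and the product, each at its lowest located minimum, in electronic energy at ωB97M-V/def2-TZVP//B3LYP-D3(BJ)/def2-SVP in the gas phase. Between them lies the climb, and for it the calculation gives a 20.4 kcal/mol barrier above the reactant at its lowest located minimum, in electronic energy at ωB97M-V/def2-TZVP//B3LYP-D3(BJ)/def2-SVP in the gas phase. The blind forecast of 28.0 kcal/mol for the barrier in electronic energy above the reactant at its lowest located minimum at ωB97M-V/def2-TZVP//B3LYP-D3(BJ)/def2-SVP in the gas phase turned out 7.6 kcal/mol too high.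

What does the top of that climb look like? The transition state has a single imaginary frequency of 336i cm-1. Of the stretching of the two forming and breaking bonds in the imaginary mode, N7-C8 makes up 41%; of the stretching of the two forming and breaking bonds in the imaginary mode, O2-C8 makes up 59%.

Take the forming bond. The product end has N7-C8 at 1.43 Å at the product end of the path, and the optimised saddle structure has N7-C8 at 1.90 Å at the transition state. The forecast of 1.95 Å for N7-C8 turned out 0.05 Å too long, which counts as a hit.

For the breaking bond, we write O2-C8 at 1.39 Å at the reactant end of the path and then O2-C8 at 1.76 Å at the transition state. The forecast of 1.72 Å for O2-C8 turned out 0.04 Å too short, which counts as a hit.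

How far have the bonds come? By bond order is meant the Wiberg bond order in the IAO basis, by charge the IAO charge, at B3LYP-D3(BJ)/def2-SVP. We write down a bond order of 0.42 for N7-C8 at the transition state and a bond order of 0.49 for O2-C8. Around C9 we find a bond order of 1.30 for C9-O2 and a bond order of 1.54 for C9-N7.

We add the charges beside these. For the oxygen, the calculation has O2 with a charge of -0.34 e at the reactant end of the path and then O2 with a charge of -0.43 e at the transition state. For the nitrogen, we note N7 with a charge of -0.33 e at the reactant end of the path and then N7 with a charge of -0.29 e at the transition state. For the acyl carbon, the pair is C8 with a charge of 0.54 e at the reactant end of the path and C8 with a charge of 0.50 e at the transition state.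

Back to the bond orders, as a path coordinate: N7-C8 has made 39% of its change in bond order, and O2-C8 has made 50% of its change in bond order. The two forming and breaking bonds have made 44% of their change in bond order on average, and the same point has a synchronicity of 0.88 at the transition state. The blind forecast that the transition state would be central holds: this is a central transition state.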